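In `N[O:7]/[C:5](O)=C\[CH:3]=[CH2:1]>>N[O:7][CH2:1][C@@H:3]1C=[C:5]1O`, C5-C3 forms, C1-O7 forms and C5-O7 breaks. In this step a carbon-carbon bond forms, a carbon-oxygen bond forms, a carbon-oxygen bond breaks and a carbon-carbon double bond becomes a single bond; the steps of its class, steps that start from one molecule, taken from a public data set and computed anew, all share this pattern of bonds between the same elements. Membership goes by the changing bonds and by which of them share an atom, not by what else the molecule bears; the largest member has 10 non-hydrogen atoms. The reactant is an open chain of four carbon atoms, C1, C3, an unlabelled methine carbon and C5, with two carbon-carbon double bonds: one between C1 and C3, the other between the methine carbon and C5. C1 is a methylene end with two hydrogens, and C3 bears one hydrogen. C5 bears no hydrogen; its two substituents are a hydroxyl group and O7, which is in turn bonded to an amino group. Both C5 and C3 are bonded to the methine carbon, and the new C5-C3 bond closes a three-membered ring on these three carbons. At the saddle point, C5, C3, C1 and O7 form a ring of four atoms. The C3-C1 double bond drops to a single bond. In the product, C5 bears the hydroxyl group as its one substituent outside the ring, C3 is a stereocentre with one hydrogen and the methylene carbon C1, and C1 now bears O7 with its amino group. On geometries from B3LYP-D3(BJ)/def2-SVP throughout: electronic energies in the gas phase, with barriers from the minimum at the reactant end of the path. This step's barrier is 97.7 kcal/mol at B3LYP-D3(BJ)/def2-SVP and 99.0 kcal/mol at ωB97M-V/def2-TZVP: it moves by +1.3 kcal/mol. In its class, 125 steps computed alike, the same change comes to +0.1 kcal/mol in the median and to between -1.9 kcal/mol and +3.1 kcal/mol in eight of ten: this step lies inside that span. A small median move, +0.1 kcal/mol: the allowance is what to mind; for a next step of this class computed alike, add the class's median to its barrier at B3LYP-D3(BJ)/def2-SVP and allow 3.0 kcal/mol either way for the barrier at ωB97M-V/def2-TZVP: in the class itself that held for eight of ten or more of the steps. This step's own barriers, 97.7 kcal/mol at B3LYP-D3(BJ)/def2-SVP and 99.0 kcal/mol at ωB97M-V/def2-TZVP, differ by 1.3 kcal/mol; with the median added the sum reads 97.8 kcal/mol and misses by 1.2 kcal/mol: within the allowance. The 125 steps counted include this step.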